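`N#C[C:2]1=[C:3](C#N)[C@:9]2(c3cccc(Cl)c3)[CH:11]=[CH:6][C@H:10]1[CH2:8][CH2:1]2`

Let us begin with what sits around the atoms that matter. C9 is a bridgehead bearing the chlorophenyl group, and C10 is the other bridgehead, bearing a hydrogen. Next to them lie C3 and C2, joined by a double bond, each with a cyano group. The other neighbours, C11 and C6, are joined by a double bond and bear hydrogens. The last link between the bridgeheads is a pair of methylene groups, C1 on C9 and C8 on C10.

We write the whole step on the board: `N#C[C:2]1=[C:3](C#N)[C@:9]2(c3cccc(Cl)c3)[CH:11]=[CH:6][C@H:10]1[CH2:8][CH2:1]2>>N#C[c:2]1[c:3](C#N)[c:9](-c2cccc(Cl)c2)[cH:11][cH:6][cH:10]1.[CH2:8]=[CH2:1]`.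

The step drawn here, read from left to right, is a retro-Diels-Alder loss of an alkene from a bicyclooctadiene to an arene.

Two bonds break, C9-C1 and C10-C8. C8-C1 rises to a double bond in the ethylene. The ring through C2, C3, C9, C11, C6 and C10 ends up as a benzene ring that keeps both cyano groups and the chlorophenyl group.

What should this cost, and what should it pay? From the structures one would expect the new benzene ring to be the driving force. The forecaster reasoned that the cyano groups and the chlorophenyl group would also favour the product side. It argued that two sigma bonds would be traded for two pi bonds. That trade should leave the reaction moderately downhill and no more. For the climb, the forecaster pictured a concerted fragmentation with both bridge bonds stretched. Breaking two strong sigma bonds should cost dearly, while the growing ring and the cyano groups should ease the cost.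

Now we need a common footing for the numbers: unless something else is named, an energy here is an electronic energy at ωB97M-V/def2-TZVP on geometries from B3LYP-D3(BJ)/def2-SVP in the gas phase, and a barrier is counted from the reactant at its lowest located minimum.

The calculation gives this saddle point a 35.2 kcal/mol barrier in electronic energy above the reactant at its lowest located minimum at ωB97M-V/def2-TZVP//B3LYP-D3(BJ)/def2-SVP in the gas phase. As for the barrier, the blind forecast of 35.0 kcal/mol for the barrier in electronic energy above the reactant at its lowest located minimum at ωB97M-V/def2-TZVP//B3LYP-D3(BJ)/def2-SVP in the gas phase was 0.2 kcal/mol too low, which counts as a hit.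

Now we walk along the ladder of energies. The first correction brings us to a 32.6 kcal/mol barrier in electronic energy with zero-point energy above the reactant at its lowest located minimum at ωB97M-V/def2-TZVP//B3LYP-D3(BJ)/def2-SVP in the gas phase. The next rung carries a 32.9 kcal/mol barrier in enthalpy above the reactant at its lowest located minimum at ωB97M-V/def2-TZVP//B3LYP-D3(BJ)/def2-SVP in the gas phase. We then write a 32.3 kcal/mol barrier in free energy (harmonic, 1 atm) above the reactant at its lowest located minimum at ωB97M-V/def2-TZVP//B3LYP-D3(BJ)/def2-SVP in the gas phase.

The treatment after Grimme gives each vibration an entropy between that of a harmonic oscillator and that of a free rotor, closer to the rotor the softer the vibration, while zero-point energy and enthalpy stay harmonic. With that treatment we have a 32.2 kcal/mol barrier in free energy (low modes after Grimme, 1 atm) above the reactant at its lowest located minimum at ωB97M-V/def2-TZVP//B3LYP-D3(BJ)/def2-SVP in the gas phase.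

Changing the standard state gives a 32.3 kcal/mol barrier in free energy (harmonic, 1 M) above the reactant at its lowest located minimum at ωB97M-V/def2-TZVP//B3LYP-D3(BJ)/def2-SVP in the gas phase. The final rung for this saddle point carries a 32.2 kcal/mol barrier in free energy (low modes after Grimme, 1 M) above the reactant at its lowest located minimum at ωB97M-V/def2-TZVP//B3LYP-D3(BJ)/def2-SVP in the gas phase.

So where does the step lead? The path closes with a -0.4 kcal/mol reaction energy in electronic energy between the minima at the two ends of the path at ωB97M-V/def2-TZVP//B3LYP-D3(BJ)/def2-SVP in the gas phase. Our geometries come with a -5.2 kcal/mol reaction energy in electronic energy between the minima at the two ends of the path at B3LYP-D3(BJ)/def2-SVP in the gas phase. The separate molecules show a 3.4 kcal/mol reaction energy in electronic energy between the separate, relaxed molecules of the two sides at ωB97M-V/def2-TZVP//B3LYP-D3(BJ)/def2-SVP in the gas phase. The blind forecast of -10.0 kcal/mol for the reaction energy in electronic energy between the separate, relaxed molecules of the two sides at ωB97M-V/def2-TZVP//B3LYP-D3(BJ)/def2-SVP in the gas phase was 13.4 kcal/mol too low.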